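Bonds to break and make, read off the labelled drawing: `CC(=O)OCC[c:6]1[n:1][n:5][n:8](C)[n:9]1>>CC(=O)OCC[C:6]#[N+:9][N-:8]C.[N:1]#[N:5]`. The step drawn here, read from left to right, is a loss of dinitrogen from a 2-substituted tetrazole to a nitrile imine.

Two bonds break, C6-N1 and N8-N5, and no two atoms that start apart end up joined. The reactant is a five-membered ring of one carbon and four nitrogens. Going round it, C6 bonds to N1, N1 to N5, N5 to N8, N8 to N9, and N9 back to C6. In the products, N1 and N5 make up the dinitrogen molecule, drawn with a triple bond between them. The other product is an open chain: C6 and N9 are joined by a bond drawn triple, N9 carries a formal plus charge, and N8 next to it carries a formal minus charge. C6 bears a chain of two methylene groups ending in the ester oxygen of an acetate group. N8 bears a methyl group.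

The structures are the gas-phase ones throughout, and a solvent model is laid on them in single-point calculations; the barriers told here are electronic energies, all at B3LYP-D3(BJ)/def2-SVP; each barrier stands above the reactant at its lowest located minimum. This step's barrier stands at 48.5 kcal/mol in a conductor-like polarizable continuum model of acetonitrile and at 48.9 kcal/mol in the SMD (solvation model based on density) continuum model of acetonitrile, a shift of +0.4 kcal/mol with the change of model. Taking the 274 counted steps of the class together, the shift of the barrier has +1.1 kcal/mol as its median and +0.7 kcal/mol to +1.3 kcal/mol as the span of eight in ten; this step, itself counted, lies below that span. When a further step of the class is taken up, its barrier in the conductor-like model of acetonitrile plus 1.1 kcal/mol stands for the one in the SMD model of acetonitrile; the margin on that is 0.4 kcal/mol (so far does the span reach from its median); the margin is on the shift alone, not on how true either model is. Taking this step as the case, 48.5 kcal/mol plus 1.1 kcal/mol is 49.6 kcal/mol; the calculation in the SMD model of acetonitrile gives 48.9 kcal/mol, and that leaves 0.7 kcal/mol, outside the margin; the barrier in the conductor-like model of acetonitrile, left as it is, lies 0.4 kcal/mol from the value computed in the SMD model of acetonitrile: nearer than the rule's estimate.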